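`O=[S:6]1(=O)[CH2:4][CH:5]=[CH:3][CH:9]=[C:8](C2CCCC2)[CH2:1]1`

The bonds to be broken are C4-S6 and C1-S6, the two links that tie the sulfur S6 to carbon in `O=[S:6]1(=O)[CH2:4][CH:5]=[CH:3][CH:9]=[C:8](C2CCCC2)[CH2:1]1>>O=[S:6]=O.C1CCC([C:8](/[CH:9]=[CH:3]\[CH:5]=[CH2:4])=[CH2:1])C1`. As drawn, from left to right, this step is a cheletropic loss of sulfur dioxide from a 2,7-dihydrothiepine 1,1-dioxide to a hexa-1,3,5-triene whose middle double bond is cis along the chain. The reactant is a seven-membered ring of six carbons and one sulfur. Going round it from the sulfur, S6 is joined to the methylene carbon C4, C4 to C5, C5 by a double bond to C3, C3 to C9, C9 by a double bond to C8, C8 to the methylene carbon C1, and C1 back to S6. S6 also carries two doubly bonded oxygens, and these stay on it: the small product is that sulfur with its two oxygens. No pair of atoms that lies apart in the ring becomes joined on the way to the products. With C4-S6 and C1-S6 broken, the six carbons C1, C8, C9, C3, C5 and C4 make up an open chain, in that order. C5-C3 drops to a single bond, and so does C9-C8. C4-C5 rises to a double bond, C3-C9 rises to a double bond, and C8-C1 rises to a double bond. In the product as drawn, double bonds stand at the two ends of the chain and in its middle.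

The one substituent on this skeleton is a cyclopentyl group, and it stands on C8, next to C1. C8 carries no hydrogen, whereas C9, C3 and C5 carry one hydrogen each. The two carbons bonded to sulfur are both methylene groups with two hydrogens and no substituent of their own, but their neighbours differ. C1 is bonded to C8, the carbon with the cyclopentyl group, while C4 is bonded to C5, which bears a hydrogen. The two breaking bonds therefore stand in different surroundings as drawn: C1-S6 has the substituted alkene carbon next to its carbon end, and C4-S6 has an unsubstituted one. In the product, C1 is a terminal methylene on the carbon that holds the cyclopentyl group, and C4 is the terminal methylene at the other end of the chain.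

Counted from the minimum at the reactant end of the path, the energies are electronic, at B3LYP-D3(BJ)/def2-SVP in the gas phase; how far a bond has come is measured by the share made of its change in Wiberg bond order from end to end of the path. This step's barrier is 20.6 kcal/mol and its reaction energy +13.0 kcal/mol. The saddle point has C4-S6 at 2.54 Å (bond order 0.19) and C1-S6 at 2.20 Å (bond order 0.37). There the two breaking bonds have come 64% of their way on the mean; in its class, 106 steps computed alike, the median is 64% and eight of ten lie between 59% and 67%: this step lies inside that span. Cut in two at their median reaction energy, +12.3 kcal/mol, these steps part so: the less uphill half has its saddle points at a median of 63%, the other half at 65%: 2 points apart, the less uphill half the less far along, but step by step the tie is weak (a correlation of +0.47 between reaction energy and progress; under +0.50): in this class the two halves do not part clearly; this step is of the more uphill half. Its class beside two others computed alike, in the order of their median reaction energies; each gives that median and the median of how far the bonds have come at the saddle points: 66 steps of the kind a 1,3-dipolar cycloaddition of a nitrile imine to a carbonyl group: -43.4 kcal/mol, 26%; 210 steps of the kind an electrocyclic ring opening of a cyclobutene: -9.5 kcal/mol, 45%; this step's own class, 106 steps: +12.3 kcal/mol, 64%. A next step of this step's class has 5 points to allow for around the class's median: eight of ten or more of its steps keep within that. On the same geometries the more reliable ωB97M-V/def2-TZVP gives this step a barrier of 37.7 kcal/mol and a reaction energy of +24.3 kcal/mol. At ωB97M-V/def2-TZVP the median reaction energy for this step's class would be about +22 kcal/mol in place of +12.3 kcal/mol.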